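Starting from `C=C(C[B-](F)(F)[N+](=C)C)C(F)F`, what separates the allyl shift over the chair from the allyl shift over the boat?

Both paths leave from this one structure and arrive at the same product, and they change the same bonds, so the fork lies in the name alone: one path goes over the chair, the other over the boat. Here is the reaction with its atoms labelled, and it is drawn alike for both: `C[N+:8]([B-:3](F)(F)[CH2:7][C:2](C(F)F)=[CH2:5])=[CH2:9]>>C[N:8]([B:3](F)F)[CH2:9][CH2:5][C:2](C(F)F)=[CH2:7]`.

Let us read the drawing slowly. In the starting structure, boron B3 carries two fluorines and a formal negative charge, and it is bonded to the positively charged nitrogen N8. That nitrogen bears a methyl group and a double bond to the methylene end C9. B3 also holds C7, and C7 is joined to C2, which bears the difluoromethyl group and a double bond to the methylene end C5. Now walk round the atoms C5, C2, C7, B3, N8 and C9. The new bond C5-C9 forms between the two methylene ends, and C7-B3 breaks. Around the ring, C2-C7 rises to a double bond, while C5-C2 and N8-C9 each drop to a single bond. In the product, boron and nitrogen carry no formal charge.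

At the saddle point these reacting atoms form a ring of six atoms. On one path they lie roughly as in the boat form of cyclohexane, and on the other roughly as in its chair form. Three questions stay open. How far have the changing bonds come at each saddle point? How high does each saddle point stand above the reactant? And how evenly do the forming and the breaking bond move?

For the bonds, one convention comes in here: charges are IAO charges and bond orders are Wiberg bond orders in the IAO basis, at B3LYP-D3(BJ)/def2-SVP. Follow the boat path to its saddle point. The two forming and breaking bonds have made 42% of their change in bond order on average at the transition state of the allyl shift over the boat path, and at the transition state of the allyl shift over the boat path, C5-C9 and C7-B3 are about equally far along. Now go back to the fork and follow the chair path. The two forming and breaking bonds have made 37% of their change in bond order on average at the transition state of the allyl shift over the chair path.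

Then the heights, and a word on the energies comes first: energies are given in electronic energy at ωB97M-V/def2-TZVP//B3LYP-D3(BJ)/def2-SVP in the gas phase and a barrier is counted from the reactant at its lowest located minimum, unless something else is named. How high is each saddle point? From the allyl shift over the chair path to the allyl shift over the boat path the barrier in electronic energy above the reactant at its lowest located minimum at ωB97M-V/def2-TZVP//B3LYP-D3(BJ)/def2-SVP in the gas phase goes up by 9.1 kcal/mol, from 11.3 kcal/mol to 20.4 kcal/mol. The allyl shift over the chair path is favoured over the allyl shift over the boat path, of the paths computed.

What sets the two saddle points apart? Take the position along each path. The transition state of the allyl shift over the boat path is central, whereas the transition state of the allyl shift over the chair path is early. How evenly do the two bonds move at each saddle point? The synchronicity at the transition state of the allyl shift over the chair path, 0.83, is smaller than that at the transition state of the allyl shift over the boat path, 0.99. Do the charges on the ring atoms tell the paths apart? The two paths are about the same in the charge on C5, the charge on C7, the charge on B3 and the charge on C9, all at the transition state.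

And the two ends of the reaction, which the paths share? The reaction energy in electronic energy between the reactant and the product, each at its lowest located minimum at ωB97M-V/def2-TZVP//B3LYP-D3(BJ)/def2-SVP in the gas phase on the allyl shift over the chair path, -22.1 kcal/mol, and that on the allyl shift over the boat path, -22.1 kcal/mol, are about the same.

One further pair of barriers remains to set side by side: the barrier in electronic energy above the reactant at its lowest located minimum at B3LYP-D3(BJ)/def2-SVP in the gas phase on the allyl shift over the chair path, 7.5 kcal/mol, is lower than that on the allyl shift over the boat path, 15.0 kcal/mol.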